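`COc1ccc([C:3]#[N+:8][CH2-:4])cc1.CS[C:2]#[CH:5]`

A para-methoxyphenyl ring sits on C3 of the ylide `COc1ccc([C:3]#[N+:8][CH2-:4])cc1`, and a methylthio group sits on C2 of the alkyne `CS[C:2]#[CH:5]`; the product as drawn is `COc1ccc([C:3]2=[N:8][CH2:4][C:2](SC)=[CH:5]2)cc1`. As drawn, from left to right, this step is a 1,3-dipolar cycloaddition of a nitrile ylide to an alkyne.

The ylide is a three-atom chain running C3, N8, C4. C3 carries the aryl ring and no hydrogen, N8 carries the formal plus charge, and C4 is a methylene end with the formal minus charge. On the aryl ring, the methoxy group stands para to the attachment point of C3. The alkyne has C5 as its terminal carbon, bearing one hydrogen, while C2 is bonded to the sulfur of the methylthio group.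

The product is a neutral molecule built on a five-membered ring of C3, N8, C4, C2 and C5. Two bonds are new. C3-C5 forms between the aryl-bearing carbon and the hydrogen-bearing alkyne carbon, and C4-C2 forms between the methylene carbon and the sulfur-bearing alkyne carbon. C5-C2, a triple bond in the alkyne, drops to a double bond. The carbon-nitrogen triple bond of the ylide is drawn as the carbon-nitrogen double bond of the ring, and both formal charges are gone. No pair of atoms joined on the left comes apart on the right. The one saturated ring position is C4, a methylene group between N8 and C2.

The geometries come from B3LYP-D3(BJ)/def2-SVP and stay the same at both levels; reaction energies are differences between the separate, relaxed molecules of the two sides; the comparison is of electronic energies in the gas phase. This step's reaction energy is -96.5 kcal/mol at B3LYP-D3(BJ)/def2-SVP and -98.9 kcal/mol at ωB97M-V/def2-TZVP: the reaction energy shifts by -2.4 kcal/mol. Within the class, over 296 counted steps, the median shift is -2.9 kcal/mol and eight of ten fall between -4.5 kcal/mol and -2.2 kcal/mol; among those counted, this step lies inside that span. With a further step of this class in hand, the class's rule gives its reaction energy at ωB97M-V/def2-TZVP as the one at B3LYP-D3(BJ)/def2-SVP less 2.9 kcal/mol, allowing 1.6 kcal/mol (how far the span above reaches from its median); such a margin covers the move from one level to the other and says nothing of the error left at the second. This step by the rule: -96.5 kcal/mol less 2.9 kcal/mol comes to -99.4 kcal/mol; the value computed at ωB97M-V/def2-TZVP is -98.9 kcal/mol; 0.5 kcal/mol apart, inside the margin.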